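Let us stand at the board and look at what is drawn: `CS(=O)(=O)[N:4]=[N+:1]=[N-:9].C[C:3]#[C:7]Br>>CS(=O)(=O)[n:4]1[n:1][n:9][c:3](C)[c:7]1Br`. On the azide, N4 carries the sulfonyl group with its methyl, N1 stands in the middle, and N9 is the free end. On the alkyne, C3 bears the methyl group and C7 bears the bromine. The new bonds are N4-C7 and N9-C3. The drawn product holds a five-membered ring of three nitrogens and two carbons.

As drawn, from left to right, this step is a 1,3-dipolar cycloaddition of an azide to an alkyne.

What could we say from the structures alone? The forecaster reasoned that the sulfonyl group drains electron density from the azide. Such an azide should be a better acceptor than a plain alkyl or aryl azide. The forecaster thought that the bromine would make C7 the more electrophilic carbon. The forecaster concluded that this azide should add more easily than an ordinary azide adds to an unactivated alkyne. For the end of the step, the forecaster reasoned that closing this ring would release a great deal of energy. The sulfonyl group on the ring nitrogen should slightly weaken the new nitrogen-carbon bond. The adjacent bromine should add a further small cost. The release should therefore stop a bit short of the most favourable cases.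

So how high is the climb? We count it like this: unless something else is named, barriers are counted from the separated molecules and given in electronic energy, in the gas phase, at ωB97M-V/def2-TZVP//B3LYP-D3(BJ)/def2-SVP. The calculation finds a barrier that comes to 24.0 kcal/mol in electronic energy above the separated molecules at ωB97M-V/def2-TZVP//B3LYP-D3(BJ)/def2-SVP in the gas phase. The blind forecast of 24.0 kcal/mol for the barrier in electronic energy above the separated molecules at ωB97M-V/def2-TZVP//B3LYP-D3(BJ)/def2-SVP in the gas phase turned out exactly right, which counts as a hit.

Now we keep the structures and change the method. With the saddle point and the minima on both sides kept as optimised at B3LYP-D3(BJ)/def2-SVP, the barrier in electronic energy above the separated molecules in the gas phase comes to 17.3 kcal/mol at B3LYP-D3(BJ)/def2-SVP, 16.1 kcal/mol at B3LYP-D3(BJ)/6-31G(d), 21.0 kcal/mol at B3LYP-D3(BJ)/def2-TZVP, 22.4 kcal/mol at M06-2X/6-31G(d) and 24.0 kcal/mol at ωB97M-V/def2-TZVP. Each of these can also be set beside the level that supplied the geometries. Take the first of them: set against B3LYP-D3(BJ)/def2-SVP, B3LYP-D3(BJ)/6-31G(d)//B3LYP-D3(BJ)/def2-SVP lowers the barrier, counted from the separated molecules, by 1.2 kcal/mol; both barriers are in electronic energy in the gas phase. With the next, set against B3LYP-D3(BJ)/def2-SVP, B3LYP-D3(BJ)/def2-TZVP//B3LYP-D3(BJ)/def2-SVP raises the barrier, counted from the separated molecules, by 3.7 kcal/mol; both barriers are in electronic energy in the gas phase. And for the third, set against B3LYP-D3(BJ)/def2-SVP, M06-2X/6-31G(d)//B3LYP-D3(BJ)/def2-SVP raises the barrier, counted from the separated molecules, by 5.1 kcal/mol; both barriers are in electronic energy in the gas phase.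

Where does the step lead? The calculation reports a -64.3 kcal/mol reaction energy in electronic energy between the separate, relaxed molecules of the two sides at ωB97M-V/def2-TZVP//B3LYP-D3(BJ)/def2-SVP in the gas phase. The blind forecast of -52.0 kcal/mol for the reaction energy in electronic energy between the separate, relaxed molecules of the two sides at ωB97M-V/def2-TZVP//B3LYP-D3(BJ)/def2-SVP in the gas phase turned out 12.3 kcal/mol too high. The path itself has a -57.0 kcal/mol reaction energy in electronic energy between the minima at the two ends of the path at ωB97M-V/def2-TZVP//B3LYP-D3(BJ)/def2-SVP in the gas phase. Its geometry level has a -55.3 kcal/mol reaction energy in electronic energy between the minima at the two ends of the path at B3LYP-D3(BJ)/def2-SVP in the gas phase.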